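I start with the two partners as drawn. One partner is `CC/[CH:2]=[N+:9](/C)[CH2-:6]`. C2 carries an ethyl group and one hydrogen. C6 is a bare methylene end with the formal negative charge. N9 sits between them, carries a methyl group and has the formal positive charge. The other partner is `CC[C:4]#[CH:7]`. C4 carries an ethyl group. C7 is the terminal carbon with its one hydrogen. So each partner has one substituted end and one bare end.

Now I pair the ends. Two pairings exist, and I treat each as its own path. The substituted carbon at unsubstituted carbon path is `CC/[CH:2]=[N+:9](/C)[CH2-:6].CC[C:4]#[CH:7]>>CC[C@@H:2]1[N:9](C)[CH2:6][C:4](CC)=[CH:7]1`. Here C2-C7 forms and C6-C4 forms. The substituted carbon at substituted carbon path is `CC/[CH:2]=[N+:9](/C)[CH2-:6].CC[C:4]#[CH:7]>>CC[C@@H:2]1[N:9](C)[CH2:6][CH:7]=[C:4]1CC`. Here C2-C4 forms and C6-C7 forms. Both paths make two new bonds, and in both C2-N9 drops to a single bond.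

I check the two products. The first is `CC[C:4]1=[CH:7][C@H:2](CC)[N:9](C)[CH2:6]1`. Its ring has five atoms, and the ethyl groups stand on C2 and C4 with C7 between them. The second is `CC[C:4]1=[CH:7][CH2:6][N:9](C)[C@H:2]1CC`. Its ring also has five atoms, but now C2 and C4 are neighbours, each with its ethyl group. In both, C4 and C7 stay joined as the ring double bond. In both, N9 keeps its methyl group and loses its formal charge. So the fork is about one thing only: which end meets which.

What should separate the paths? The forecaster reasoned that the ethyl groups would do little to polarize either partner. It reasoned that C2 would be a little electron-rich and that C7 would be the accessible end. That should give the C2-C7 pairing a small electronic bias. The forecaster judged that contact between the ethyl groups would decide the matter. The two ethyl-bearing carbons should approach each other directly when C2 meets C4. The other pairing should keep the two ethyl groups apart. The forecaster expected that the substituted carbon at unsubstituted carbon path would have the lower barrier.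

I need a convention for the energies now. Unless something else is named, an energy here is an electronic energy at ωB97M-V/def2-TZVP on geometries from B3LYP-D3(BJ)/def2-SVP in the gas phase and a barrier is counted from the separated molecules. On the two barriers, the blind forecast that the substituted carbon at unsubstituted carbon path would have the lower barrier does not hold: the barrier in electronic energy above the separated molecules at ωB97M-V/def2-TZVP//B3LYP-D3(BJ)/def2-SVP in the gas phase on the substituted carbon at substituted carbon path, 3.0 kcal/mol, and that on the substituted carbon at unsubstituted carbon path, 3.0 kcal/mol, are about the same.

I put the two barriers side by side. The barrier in electronic energy above the separated molecules at ωB97M-V/def2-TZVP//B3LYP-D3(BJ)/def2-SVP in the gas phase of the substituted carbon at unsubstituted carbon path and that of the substituted carbon at substituted carbon path lie 0.0 kcal/mol apart, which counts as about the same. I commit to that and say it plainly: the substituted carbon at substituted carbon path and the substituted carbon at unsubstituted carbon path lie too close to name a winner.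

Next I walk to the saddle points. The reacting atoms form a ring of five atoms at the transition state of each path. C2, N9, C6, C4 and C7 are those five atoms. For bonds and charges I need one more convention. Charges are IAO charges and bond orders are Wiberg bond orders in the IAO basis, at B3LYP-D3(BJ)/def2-SVP. Where on its path does each transition state stand? The transition state is early in both paths.

I take the two new bonds of each path in turn. C6-C4 and C2-C7 are about equally far along at the transition state of the substituted carbon at unsubstituted carbon path. The alkyne carbons at that point are C7 with a charge of -0.28 e at the transition state of the substituted carbon at unsubstituted carbon path and C4 with a charge of -0.06 e.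

Now the other pairing, with the same two questions. At the transition state of the substituted carbon at substituted carbon path, C6-C7 and C2-C4 are about equally far along. Its alkyne carbons are C4 with a charge of -0.07 e at the transition state of the substituted carbon at substituted carbon path and C7 with a charge of -0.28 e.

Next come the ylide-side ends and the overall progress. The two paths are about the same in the mean share of their change in bond order that the two forming bonds have made, the charge on C2, the charge on C6 and the synchronicity, all at the transition state.

What remains is where the paths end. I go to the two products I drew at the start. The reaction energy in electronic energy between the separate, relaxed molecules of the two sides at ωB97M-V/def2-TZVP//B3LYP-D3(BJ)/def2-SVP in the gas phase on the substituted carbon at substituted carbon path, -84.4 kcal/mol, is higher than that on the substituted carbon at unsubstituted carbon path, -85.5 kcal/mol.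

One last check: the barriers at the level of the geometries. The barrier in electronic energy above the separated molecules at B3LYP-D3(BJ)/def2-SVP in the gas phase on the substituted carbon at substituted carbon path, 0.0 kcal/mol, and that on the substituted carbon at unsubstituted carbon path, 0.2 kcal/mol, are about the same.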